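Let us put both structures on the board. The reactant is `C/[C:4]([C:3](N)=[O:1])=[CH:9]\N`, the product `C[C:4]1=[C:3](N)[O:1][C@@H:9]1N`. We read off what sits on the reacting atoms. C3 is the carbon of the amide group: it carries the oxygen O1 by a double bond and an amino group. C4, next to it, carries a methyl group and is drawn with a double bond to C9. C9 carries one hydrogen and a second amino group. So the chain O1, C3, C4, C9 is a run of four atoms with a double bond drawn at each end of it, and an amino group at C3 and at C9.

In the product, O1 and C9 are joined, so a ring of four atoms is drawn, and C9 has become a stereocentre with four different neighbours. The bond list is short. C9-O1 forms. C4-C9 drops to a single bond. C3-C4 rises to a double bond. C3-O1 drops to a single bond. At the saddle point the reacting atoms form a ring of four atoms.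

What do we want to know? How long is the distance from O1 to C9 where the bond changes start, and what is the energy there? Where on the path does the transition state lie? How high is the barrier? And does the path have one stage or several?

Two conventions for the board. On the energies, what follows is electronic energy at B3LYP-D3(BJ)/def2-SVP in the gas phase wherever nothing else is named, with each barrier counted from the minimum at the reactant end of the path. On the bonds, bond orders are Wiberg bond orders in the IAO basis.

We start at the reactant end of the stretch and look at the gap between O1 and C9: at 2% of the stretch of the path in which the bonds change the electronic energy at B3LYP-D3(BJ)/def2-SVP in the gas phase is 31.1 kcal/mol above the minimum at the reactant end of the path, with C9-O1 at 2.33 Å (bond order 0.08).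

Next we ask how the path is built. In the calculation, the path runs in one stage. Then the place of the saddle point: the transition state comes at 62% of the stretch of the path in which the bonds change. By another yardstick, judged by how far the bond changes have come, the transition state is central. For the one new bond we can also ask where it reaches the midpoint of its change, and the computed bond orders say that C9-O1 reaches half of its change at 56% of the stretch of the path in which the bonds change.

Now we walk past the saddle point and look at the same pair of atoms again, O1 and C9, on the product side: at 76% of the stretch of the path in which the bonds change the electronic energy at B3LYP-D3(BJ)/def2-SVP in the gas phase is 43.4 kcal/mol above the minimum at the reactant end of the path, with C9-O1 at 1.78 Å (bond order 0.57).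

That leaves the height of the top itself. The path's own maximum amounts to a barrier of 44.1 kcal/mol in electronic energy above the minimum at the reactant end of the path at B3LYP-D3(BJ)/def2-SVP in the gas phase. A single-point energy on the same geometries yields a barrier of 42.6 kcal/mol in electronic energy above the minimum at the reactant end of the path at ωB97M-V/def2-TZVP//B3LYP-D3(BJ)/def2-SVP in the gas phase.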